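How high is the barrier in this step? Begin with the drawing, and let the answer come at the end of the walk.

`[Rh+2:7]<-1<-2<-3<-4([O:2]C(C)=[O:6])(<-[c]5(C)[c]4([c]1([c]2(C)[c-]53C)C)C)<-[n:4]1c(N[NH:1]C(=O)Nc2cc(Cl)nc(Cl)c2)cc(C)cc1-c1cnn([cH:5]1)C>>[Rh+2:7]<-1<-2<-3<-4<-5([c:5]6c(-c7[n:4]5c(cc(C)c7)N[NH:1]C(Nc5cc(nc(c5)Cl)Cl)=O)cnn6C)(<-[c]5(C)[c]1(C)[c]2([c]3([c-]54C)C)C)<-[O:2]=C(C)[OH:6]`

What happens here is a carbon-hydrogen cleavage at rhodium in which a bound carboxylate takes the hydrogen.

What sits on the metal? In the starting complex Rh7 bears pentamethylcyclopentadienyl and acetate. The acetate holds Rh7 through O2, while O6 is its carbonyl oxygen, joined to carbon alone. A third partner comes from the large organic ligand: N4 is the nitrogen of a pyridine ring, and that ring carries a methyl group, a pyrazole ring and a hydrazine chain. The chain runs through a urea to a second pyridine ring with chlorine on each side of its nitrogen.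

Where do the geometries come from? The neural network potential OrbMol v2 gave the structures and energies.

Which atoms move? By the drawing, Rh7-C5 and H5-O6 form, and C5-H5 breaks. C5 is the pyrazole carbon beside the methylated nitrogen, and H5 is the hydrogen it carries. In the end form, a ring joins Rh7, N4 and C5, and the acetate has become acetic acid, held on Rh7 through O2.

What does the drawing leave open? First, how near does C5 lie? At the start C5 is within reach of Rh7, a contact that is not drawn. Next, what is the total charge? The complex is a cation with one charge, taken without a counterion.

Now follow the shape. How does the hydrogen travel? At the outset C5-H5 is 1.08 Å, at the top 1.35 Å. H5-O6 is 1.27 Å at the top and 0.98 Å at the finish. At the top the angle C5-H5-O6 comes to 170°.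

And the metal? Rh7-C5 is 2.23 Å at the top, against 2.61 Å at the outset and 2.02 Å at the finish. Rh7-O2 moves from 2.09 Å through 2.15 Å at the top to 2.19 Å. At the top Rh7-N4 stands at 2.17 Å; it is 2.16 Å at the outset and 2.18 Å at the finish. At the top the angle N4-Rh7-C5 is 77°, at the finish 77°. The angle O2-Rh7-C5 measures 96° at the top.

Look also at H1, which sits on a nitrogen of the hydrazine chain and faces the metal-held oxygen. The contact H1···O2 is 2.0 Å at the outset, 2.0 Å at the top and 2.5 Å at the finish.

Now the energies. OrbMol v2 approximates ωB97M-V/def2-TZVPD; a small network taught at this level on similar steps corrected the electronic energies.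

Which form counts as the start? The start is the form with one arm of the carboxylate free, and the cost of reaching it from the chelate is left out.

Gas-phase electronic energy is meant, counted from the starting form.

You climb a 14.7 kcal/mol barrier.

A single starting conformer lies behind the barrier.

The step ends 2.0 kcal/mol above its start, and from there you face a return barrier of 12.7 kcal/mol.

One last caution for you? Zero-point energy is missing from the electronic energies, and a hydrogen moves in this step.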